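Look at what sits on and next to the reacting atoms in `C[C:2](C)=[C:8]=O.C[C:5]#[C:6]c1ccco1>>C[C:2]1(C)[C:8](=O)[C:6](c2ccco2)=[C:5]1C`. The step drawn here, read from left to right, is a [2+2] cycloaddition of a ketene with an alkyne to a cyclobutenone. Take the ketene. C2 carries two methyl groups and is doubly bonded to C8. What does C8 carry beyond C2? An oxygen, held by a carbon-oxygen double bond, and that is all, so C8 stands between two double bonds. Now the alkyne. C5 and C6 are the two ends of the triple bond. C5 carries a methyl group. And C6? It carries a furan ring, a five-membered ring of four carbons and one oxygen, attached through the ring carbon that stands next to that oxygen. None of the four reacting atoms bears a hydrogen. Which bonds must change? Read the labels on the two sides of the arrow. C2 pairs with C5, and the new bond C2-C5 forms. C8 pairs with C6, and the new bond C8-C6 forms. That makes two bonds that form, and none breaks. C2-C8 drops to a single bond, and C6-C5 drops to a double bond. What do you find on the right of the arrow? A new four-membered ring of C2, C8, C6 and C5. C2 now bears its two methyl groups between C8 and C5. C8 keeps its double bond to oxygen, C6 bears the furan ring, and C5 bears its methyl group, with the ring double bond joining C6 and C5. The furan ring is drawn the same on both sides of the arrow. Electronic energies in the gas phase, barriers from the separated molecules; both levels on geometries from B3LYP-D3(BJ)/def2-SVP. 27.0 kcal/mol at B3LYP/def2-SVP, 19.1 kcal/mol at B3LYP-D3(BJ)/def2-SVP: this step's barrier moves by -7.9 kcal/mol between the two. The class's own record, 33 steps computed alike: a median move of -6.1 kcal/mol, eight of ten from -8.1 kcal/mol to -4.7 kcal/mol: this step lies inside that span. A next step of this class computed alike: its barrier at B3LYP/def2-SVP plus the class's median, give or take 2.0 kcal/mol, is what to expect at B3LYP-D3(BJ)/def2-SVP: it held in eight of ten or more of these steps. On this step itself 27.0 kcal/mol with the median added gives 20.9 kcal/mol, 1.8 kcal/mol from the 19.1 kcal/mol at B3LYP-D3(BJ)/def2-SVP: within that allowance; without the median added the miss is 7.9 kcal/mol; this step is one of the 33 steps counted.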